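The groups on the reacting atoms can be read directly from the reaction as drawn, `[CH3:9][OH:8].C/[N:7]=[CH:1]/c1ccccc1Cl>>[CH2:9]=[O:8].C[NH:7][CH2:1]c1ccccc1Cl`. The step drawn here, read from left to right, is an uncatalysed transfer of two hydrogens from an alcohol to an imine. The alcohol is methanol, `[CH3:9][OH:8]`: its carbon C9 bears three hydrogens, H9 among them, and the hydroxyl oxygen O8, which in turn bears H8. The imine, `C/[N:7]=[CH:1]/c1ccccc1Cl`, has a carbon-nitrogen double bond between C1 and N7. C1 bears one hydrogen and a six-membered benzene ring, and N7 bears a methyl group and no hydrogen. On that ring, the chlorine stands on the carbon next to the one joined to C1, in the ortho position. Beyond O8, no group other than hydrogen stands on C9, whereas C1 and N7 each bear a carbon substituent. Neither molecule carries a formal charge. Both hydrogens that move come from the alcohol, one from its carbon and one from its oxygen. H9 passes from C9 to C1: the H9-C9 bond breaks and the H9-C1 bond forms. H8 passes from O8 to N7: the O8-H8 bond breaks and the H8-N7 bond forms. C9-O8 rises to a double bond, and C1-N7 drops to a single bond. The bonds to the chlorine, within the ring and to the methyl group of N7 stay as drawn. The new species are formaldehyde, `[CH2:9]=[O:8]`, in which C9 bears two hydrogens and a double bond to O8, and the secondary amine `C[NH:7][CH2:1]c1ccccc1Cl`, in which C1 bears two hydrogens and N7 bears the former H8. Geometries from B3LYP-D3(BJ)/def2-SVP; on them electronic energies in the gas phase, barriers from the separated molecules. From B3LYP/def2-SVP to B3LYP-D3(BJ)/def2-SVP this step's barrier goes from 26.3 kcal/mol to 19.7 kcal/mol: by -6.6 kcal/mol. That move has a median of -6.7 kcal/mol in its class (62 steps computed alike) and runs from -8.2 kcal/mol to -5.8 kcal/mol in eight of ten: this step lies inside that span. What to allow for on a next step of this class computed alike: 1.5 kcal/mol around the barrier at B3LYP/def2-SVP with the class's median added, as in eight of ten or more of these steps. This step's own sum, 19.6 kcal/mol, misses its barrier at B3LYP-D3(BJ)/def2-SVP by 0.1 kcal/mol: within the allowance; without the median added the miss is 6.6 kcal/mol; this step is one of the 62 steps counted. B3LYP-D3(BJ)/def2-SVP puts this step's barrier too low: on the same geometries ωB97M-V/def2-TZVP gives 29.9 kcal/mol.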